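I start with the ring of six atoms in which the bonds change, and I write the step out: `CCC[C:4]#[C:5][CH2:1][O:2][C:9](OC)=[CH2:7]>>CCC[C:4]([CH2:7][C:9](OC)=[O:2])=[C:5]=[CH2:1]`. I walk round it: C4, C5, C1, O2, C9, C7. C4 carries the propyl chain and stands in a triple bond to C5. C1 is a methylene group between C5 and O2. C9 carries O2, a methoxy group and a double bond to the methylene end C7. So C7 and C4 are the ends that meet. C7-C4 forms. O2-C1 breaks. C9-O2 rises to a double bond, C7-C9 drops to a single bond, C4-C5 drops to a double bond, and C1-C5 rises to a double bond. The step drawn here, read from left to right, is a propargyl Claisen-type [3,3]-sigmatropic rearrangement to an allene.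

How high is the barrier of this saddle point? Is that one number or several? What happens to it when I change the kind of energy, the level, the medium? I need a reference before I answer. Unless something else is named, barriers are counted from the reactant at its lowest located minimum and given in electronic energy, in the gas phase, at ωB97M-V/def2-TZVP//B3LYP-D3(BJ)/def2-SVP. On that footing I get a 26.7 kcal/mol barrier at ωB97M-V/def2-TZVP//B3LYP-D3(BJ)/def2-SVP in the gas phase, in electronic energy, above the reactant at its lowest located minimum.

Now I go through the kinds of energy, one at a time. What does zero-point energy do? The saddle point stands at a 24.9 kcal/mol barrier at ωB97M-V/def2-TZVP//B3LYP-D3(BJ)/def2-SVP in the gas phase, in electronic energy with zero-point energy, above the reactant at its lowest located minimum. Next, enthalpy. Here I write down a 24.8 kcal/mol barrier at ωB97M-V/def2-TZVP//B3LYP-D3(BJ)/def2-SVP in the gas phase, in enthalpy, above the reactant at its lowest located minimum. Now free energy, with every mode treated as harmonic. The calculation gives a 25.8 kcal/mol barrier at ωB97M-V/def2-TZVP//B3LYP-D3(BJ)/def2-SVP in the gas phase, in free energy (harmonic, 1 atm), above the reactant at its lowest located minimum. What about the low modes? Their treatment leaves me with a 25.3 kcal/mol barrier at ωB97M-V/def2-TZVP//B3LYP-D3(BJ)/def2-SVP in the gas phase, in free energy (low modes after Grimme, 1 atm), above the reactant at its lowest located minimum. One more choice remains. The standard state of a free energy for a dissolved species is the reference concentration at which that free energy is quoted. Changing that reference, I note a 25.8 kcal/mol barrier at ωB97M-V/def2-TZVP//B3LYP-D3(BJ)/def2-SVP in the gas phase, in free energy (harmonic, 1 M), above the reactant at its lowest located minimum. With both changes in place, I have a 25.3 kcal/mol barrier at ωB97M-V/def2-TZVP//B3LYP-D3(BJ)/def2-SVP in the gas phase, in free energy (low modes after Grimme, 1 M), above the reactant at its lowest located minimum.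

That closes the kinds of energy. I return to bare electronic energy and keep the geometries. Only the level changes now. The barrier in electronic energy above the reactant at its lowest located minimum in the gas phase, always with the saddle point and the minima on both sides as optimised at B3LYP-D3(BJ)/def2-SVP, comes to 22.4 kcal/mol at B3LYP-D3(BJ)/def2-SVP, 28.2 kcal/mol at M06-2X/def2-TZVP, 24.0 kcal/mol at PBE0-D3(BJ)/def2-SVP and 26.7 kcal/mol at ωB97M-V/def2-TZVP. I compare each with the level of the geometry, one at a time. In electronic energy in the gas phase, the change from B3LYP-D3(BJ)/def2-SVP to PBE0-D3(BJ)/def2-SVP//B3LYP-D3(BJ)/def2-SVP raises the barrier, counted from the reactant at its lowest located minimum, by 1.6 kcal/mol. In electronic energy in the gas phase, the change from B3LYP-D3(BJ)/def2-SVP to M06-2X/def2-TZVP//B3LYP-D3(BJ)/def2-SVP raises the barrier, counted from the reactant at its lowest located minimum, by 5.8 kcal/mol.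

The medium comes last. There are two solvents and two continuum models, so four cases, and I take them in turn. The barrier, counted from the reactant at its lowest located minimum, moves by 0.0 kcal/mol on the way from the gas phase into a conductor-like polarizable continuum model of toluene, at B3LYP-D3(BJ)/def2-SVP, in electronic energy: the two values count as about the same. Now the second model. The barrier, counted from the reactant at its lowest located minimum, moves by 0.1 kcal/mol on the way from the gas phase into the SMD (solvation model based on density) continuum model of toluene, at B3LYP-D3(BJ)/def2-SVP, in electronic energy: the two values count as about the same. Now the other solvent. The barrier, counted from the reactant at its lowest located minimum, moves by 0.1 kcal/mol on the way from the gas phase into a conductor-like polarizable continuum model of acetonitrile, at B3LYP-D3(BJ)/def2-SVP, in electronic energy: the two values count as about the same. And its second model. The barrier, counted from the reactant at its lowest located minimum, moves by 0.4 kcal/mol on the way from the gas phase into the SMD (solvation model based on density) continuum model of acetonitrile, at B3LYP-D3(BJ)/def2-SVP, in electronic energy: the two values count as about the same.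

Where does the step lead? The step has a -40.5 kcal/mol reaction energy at B3LYP-D3(BJ)/def2-SVP in the gas phase, in electronic energy, between the minima at the two ends of the path. The path ends with a -39.8 kcal/mol reaction energy at ωB97M-V/def2-TZVP//B3LYP-D3(BJ)/def2-SVP in the gas phase, in electronic energy, between the minima at the two ends of the path.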